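Let us begin with what the forecaster could see, and what it could not. It had the reactant `CC(=O)[C:7]1=[CH:8][CH2:4][O:6][C:2](=O)[CH2:9]1`, a six-membered ring with an ester linkage inside it. It also had the products, the diene `C=CC(=C)C(C)=O` and carbon dioxide `O=C=O`, and the list of bonds that change. It saw no number from the calculation at all.

So look at the drawing as it did. The acetyl group stands on C7, and C7 has a double bond to C8. C2 is the carbonyl carbon of the ring, bonded to C9 and to O6, and O6 links on to C4. Two bonds break, C9-C2 and C4-O6, and that opens the ring and releases carbon dioxide. In the drawing, C7-C8 drops to a single bond, while C9-C7, C8-C4 and O6-C2 each rise to a double bond.

What can you reason from that alone? The forecaster reasoned that this would be a cycloreversion expelling a very stable small molecule. It thought that the overall change should be favourable and still need heating. The forecaster argued that two sigma bonds must be largely broken before the conjugation of the diene and the stability of carbon dioxide could be realised. The forecaster reasoned that the acetyl group would perturb the barrier only modestly because it sat on neither breaking bond. The forecaster inferred its figure for the barrier from those two points.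

And the geometry? The forecaster expected C9-C2 and C4-O6 both to be stretched by roughly the same amount beyond their reactant values. The transition state should be central, since the products would be a well-separated pair and the conjugation of the diene only partly developed.

Now let us turn to the calculation. What follows is free energy (harmonic, 1 M) at ωB97M-V/def2-TZVP on geometries from B3LYP-D3(BJ)/def2-SVP in the gas phase wherever nothing else is named, with each barrier counted from the minimum at the reactant end of the path.

How do the two ends of the path compare? The calculation gives a -5.6 kcal/mol reaction energy in free energy (harmonic, 1 M) between the minima at the two ends of the path at ωB97M-V/def2-TZVP//B3LYP-D3(BJ)/def2-SVP in the gas phase.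

And how high is the climb between them? Here you have a barrier of 44.6 kcal/mol in free energy (harmonic, 1 M) above the minimum at the reactant end of the path at ωB97M-V/def2-TZVP//B3LYP-D3(BJ)/def2-SVP in the gas phase. The blind forecast of 38.0 kcal/mol for the barrier in free energy (harmonic, 1 M) above the minimum at the reactant end of the path at ωB97M-V/def2-TZVP//B3LYP-D3(BJ)/def2-SVP in the gas phase lies 6.6 kcal/mol under the calculated value.

Let us go to the geometry, one breaking bond at a time. Start with the carbon-carbon bond, where you find C9-C2 measuring 1.52 Å at the reactant end of the path and C9-C2 measuring 1.75 Å at the transition state. The forecast of 2.25 Å for C9-C2 is 0.50 Å longer than the calculated value.

The carbon-oxygen bond shows C4-O6 measuring 1.42 Å at the reactant end of the path and C4-O6 measuring 2.19 Å at the transition state. The forecast of 2.10 Å for C4-O6 is 0.09 Å shorter than the calculated value and counts as a hit. But the two bonds are stretched less equally than the forecaster expected, with C4-O6 lengthened more than C9-C2.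

What motion carries the molecule across the saddle point? The optimised structure has a single imaginary frequency of 541i cm-1. Of the stretching of the two breaking bonds in the imaginary mode, C9-C2 makes up 58%, and of the stretching of the two breaking bonds in the imaginary mode, C4-O6 makes up 42%.

You need one more convention now. The bond orders are of Wiberg's kind, in the IAO basis and the charges are IAO charges, at B3LYP-D3(BJ)/def2-SVP.

With that in hand, take the breaking pair, which shows C9-C2 with a bond order of 0.63 at the transition state and C4-O6 with a bond order of 0.29. Around the ring you find C9-C7 with a bond order of 1.26, C8-C4 with a bond order of 1.49 and O6-C2 with a bond order of 1.51. That leaves C7-C8 with a bond order of 1.39.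

How far along are the two breaking bonds? C9-C2 has covered 35% of the way to its product bond order, and C4-O6 has covered 69% of the way to its product bond order. On average the two breaking bonds stand at 52% of their change in bond order.

And the sequence? Along the path C4-O6 changes before C9-C2.

Where, then, does the saddle point stand on the path? The blind forecast that the transition state would be central holds: this is a central transition state.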